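How high is the barrier to turning this amide? I start from the drawing.

`COc1ccc(cc1)-c1c[n:1][c:2](n1C(C)C)[NH:3][C:4](=[O:5])[c:7]1ccc(F)cc1`

I read the moving part as C4-N3, the link between the carbonyl carbon and the amide nitrogen. The motion is a turn about the carbon-nitrogen bond of an N-aryl amide. N3 carries H3 and sits on C2 of an imidazole ring. An isopropyl group stands on the ring nitrogen beside C2. C4 carries O5 and, through C7, a fluorophenyl ring. My numbers have one origin. Behind the energies and coordinates stands the neural network potential OrbMol v2.

The forecaster began with the axis: the lone pair on N3 fed into the carbonyl, C4-N3 held partial double-bond character, and turning it broke that overlap, which set most of the barrier. The start looked like the less favoured arrangement, with H3 beside O5 and the imidazole ring pushed toward the fluorophenyl ring, a crowding that the isopropyl group worsened. The forecaster therefore placed the start above the end and judged the barrier from it to be lower than for a normal secondary amide. The fluorophenyl ring competed for the acceptor power of the carbonyl, the electron-poor C2 drew on the lone pair of N3, and the gas phase offered no stabilisation of the polar form. At the saddle, N3 could pyramidalise and turn its lone pair toward the ring at C2, recovering a little overlap, while N1 might gain a weak contact with H3. On these grounds the forecaster committed to a figure for the climb and to a stretch of the axis toward a single bond.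

Now I turn to the calculation. Gas-phase electronic energy is meant, measured from the starting form, where nothing else is named. I read a climb of 12.8 kcal/mol in electronic energy to the saddle point and a barrier of 12.1 kcal/mol in free energy at 298 K, low modes after Grimme. A single starting conformer stands behind the barrier. The guess for the barrier in electronic energy, 13.0 kcal/mol, ended up 0.2 kcal/mol too high.

Next I compare the two ends. The end minus the start comes to 0.5 kcal/mol in electronic energy, and the two count as level. In free energy at 298 K the end lies at 0.1 kcal/mol against the start.

I follow the atoms along the path. In the starting form H3 stands on the side of O5, and in the final form C2 does. The dihedral angle O5-C4-N3-H3 runs from about -5° through 72° at the top of the barrier to about -175°. The dihedral angle O5-C4-N3-C2 runs from about -155° in the starting form to -58° at the top of the barrier and to about -20° in the final form. At the top of the barrier H3 and C2 straddle the carbonyl plane and lean toward O5.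

Now the bond lengths. C4-N3 goes from 1.39 Å in the starting form to 1.45 Å at the top of the barrier and to 1.38 Å in the final form. For the axis at the saddle point the forecast was 1.44 Å, 0.01 Å too short. C4-O5 passes from 1.21 Å in the starting form to 1.20 Å at the top of the barrier and to 1.21 Å in the final form. In the starting form the angle sum at N3 is 352°, at the top of the barrier about 340°, in the final form 356°. I note one limit of the search. Only one of the two ways over the top was computed.

I check the neighbouring bonds. C2-N3 turns as well on the way. The tilt about C2-N3, counted from flat, moves from about 45° through about 55° at the top of the barrier to about 85°. C4-C7 turns as well on the way. One last note on where the energies come from. The potential was fitted to ωB97M-V/def2-TZVPD.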